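The forecaster could see the drawn structures and the bonds that change. It could see no number of the calculation: no energy, no length, no bond order.

The step drawn here, read from left to right, is a 1,3-dipolar cycloaddition of a nitrile oxide to an alkene.

Partner A is `C[C:8]#[N+:2][O-:6]`, which bears N2, O6 and C8, and partner B is `CO/[CH:1]=[CH:5]/C#N`, which bears C1 and C5. Partner A carries a methyl group on C8. Partner B carries a methoxy group on C1 and a cyano group on C5. The product is a ring of five atoms, closed by two new bonds, C8-C5 and O6-C1. Three questions stand open from there: how high the climb is, how long those two bonds are at the transition state, and where on the path that transition state lies.

The forecaster reasoned that the methoxy group should feed electron density toward C5 and that C1 should carry a partial positive charge. It reasoned that O6 should be the electron-rich end of the dipole and C8 the electrophilic end. The forecaster expected the cyano group to lower the acceptor orbital of the alkene and the methoxy group to raise its donor orbital, and it reasoned that both channels of interaction should help. The forecaster judged that this complementary pairing should make the step reasonably easy. It expected the strongly exothermic step to have an early transition state, with both forming bonds still long against their final lengths. The forecaster reasoned that the C8-C5 contact should carry the strongest overlap, and it expected the O6-C1 distance to stay the longer of the two.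

Before the climb can be judged, its reference must be fixed: the level is ωB97M-V/def2-TZVP//B3LYP-D3(BJ)/def2-SVP in the gas phase and the energies are given in electronic energy, unless something else is named; a barrier is counted from the complex of the two partners. Is there one barrier to ask about, or several? The path runs in one stage. How high is it, then? The calculation arrives at a barrier of 19.6 kcal/mol in electronic energy above the complex of the two partners at ωB97M-V/def2-TZVP//B3LYP-D3(BJ)/def2-SVP in the gas phase. The blind forecast of 12.5 kcal/mol for the barrier in electronic energy above the complex of the two partners at ωB97M-V/def2-TZVP//B3LYP-D3(BJ)/def2-SVP in the gas phase lies 7.1 kcal/mol under the calculated value.

What separates the two ends of the path? Here the answer is a reaction energy of -38.7 kcal/mol in electronic energy between the minima at the two ends of the path at ωB97M-V/def2-TZVP//B3LYP-D3(BJ)/def2-SVP in the gas phase. And which pairing of frontier orbitals has the narrower spacing? The gap from the HOMO of partner A to the LUMO of partner B at B3LYP-D3(BJ)/def2-SVP, 5.8 eV, is smaller than the gap from the HOMO of partner B to the LUMO of partner A at B3LYP-D3(BJ)/def2-SVP, 7.6 eV.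

Next comes the geometry, one new bond at a time. For the carbon-carbon contact, the optimised saddle point has C8-C5 at 2.20 Å at the transition state. The forecast of 2.18 Å for C8-C5 is 0.02 Å shorter than the calculated value and counts as a hit. The finished ring has C8-C5 at 1.52 Å at the product end of the path.

What about the carbon-oxygen contact? The computed structure shows O6-C1 at 2.27 Å at the transition state. The forecast of 2.45 Å for O6-C1 is 0.18 Å longer than the calculated value. In the finished ring stands O6-C1 at 1.43 Å at the product end of the path.

Lengths alone leave a question open: how much bonding do they stand for? For that measure, by bond order is meant the Wiberg bond order in the IAO basis, by charge the IAO charge, at B3LYP-D3(BJ)/def2-SVP. The new contacts appear as C8-C5 with a bond order of 0.29 at the transition state and O6-C1 with a bond order of 0.23. And what of the three bonds whose order goes down? Their values are C8-N2 with a bond order of 2.13, C5-C1 with a bond order of 1.43 and N2-O6 with a bond order of 1.34.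

How much of the journey do the new bonds have behind them? C8-C5 has made 31% of its change in bond order, and O6-C1 has made 24% of its change in bond order. On average the two forming bonds stand at 27% of their change in bond order. Where on the path does that put the transition state? The blind forecast that the transition state would be early holds: the transition state is early.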